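`C[C:3]1=[C:6](OC(F)(F)F)[C@H:9]2CC[C@@H:4]1[C:8]2=[O:7]`

C3 carries a methyl group and sits next to C4; C6 carries a trifluoromethoxy group and sits next to C9; the whole reaction as drawn is `C[C:3]1=[C:6](OC(F)(F)F)[C@H:9]2CC[C@@H:4]1[C:8]2=[O:7]>>C[C:3]1=[CH:4]CC[CH:9]=[C:6]1OC(F)(F)F.[C-:8]#[O+:7]`. The step drawn here, read from left to right, is a cheletropic loss of carbon monoxide from a cyclic ketone to a diene. Left side: one molecule, a bridged bicyclic ketone with seven ring carbons. Its two bridgeheads are C4 and C9, each with one hydrogen. Three bridges link them: the one-carbon bridge C8, which carries the carbonyl oxygen O7; the two-carbon bridge of C3 and C6, double-bonded to each other; and a two-carbon bridge of two methylene groups. Right side: two molecules. One is the diene `C[C:3]1=[CH:4]CC[CH:9]=[C:6]1OC(F)(F)F`, a six-membered all-carbon ring, and the other is carbon monoxide, `[C-:8]#[O+:7]`. Gone on the product side are C9-C8 and C4-C8, the two bonds that held the carbonyl carbon in the ring. C9-C6 rises to a double bond, C3-C4 rises to a double bond, and C6-C3 drops to a single bond. The diene chain runs C4, C3, C6, C9. C8-O7 is drawn double in the ketone and triple in carbon monoxide, with a formal negative charge on C8 and a formal positive charge on O7. The geometries come from B3LYP-D3(BJ)/def2-SVP and stay the same at both levels; electronic energies in the gas phase are used throughout; by reaction energy is meant the difference between the separate, relaxed molecules of the two sides. From B3LYP-D3(BJ)/def2-SVP to B3LYP-D3(BJ)/def2-TZVP this step's reaction energy goes from 10.6 kcal/mol to 4.4 kcal/mol: the reaction energy shifts by -6.2 kcal/mol. Over 454 counted steps of this class, the shift has a median of -6.3 kcal/mol, eight of ten from -6.9 kcal/mol to -5.6 kcal/mol; among those counted, this step lies inside that span. As to a further step of the class, take 6.3 kcal/mol off its reaction energy at B3LYP-D3(BJ)/def2-SVP to estimate the one at B3LYP-D3(BJ)/def2-TZVP; the margin is 0.7 kcal/mol (how far the span above reaches from its median); such a margin covers the move from one level to the other and says nothing of the error left at the second. On this step: 10.6 kcal/mol less 6.3 kcal/mol gives 4.3 kcal/mol; the calculation at B3LYP-D3(BJ)/def2-TZVP has 4.4 kcal/mol; 0.1 kcal/mol apart, inside the margin.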